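We have two molecules on the board, `CC[N+:1](=[CH2:4])[O-:9]` and `CC(=O)N(C)C[C:8]#[CH:7]`, and two ways to join them. The left-hand molecule has N1 double-bonded to C4, with a formal positive charge on N1 and a formal negative charge on O9. The right-hand molecule ends in a triple bond between C8 and C7. C7 bears a hydrogen, and C8 bears the methylene that leads on to the nitrogen of the amide group. C4 and O9 each need a carbon of that triple bond, and there are two ways of pairing them.

One pairing is the substituted carbon at oxygen path: `CC[N+:1](=[CH2:4])[O-:9].CC(=O)N(C)C[C:8]#[CH:7]>>CC[N:1]1[CH2:4][CH:7]=[C:8](CN(C)C(C)=O)[O:9]1`. Here C4-C7 forms and O9-C8 forms. In the drawn product the substituent stands on C8, right beside O9, and C7 carries its hydrogen next to C4.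

The other pairing is the substituted carbon at carbon path: `CC[N+:1](=[CH2:4])[O-:9].CC(=O)N(C)C[C:8]#[CH:7]>>CC[N:1]1[CH2:4][C:8](CN(C)C(C)=O)=[CH:7][O:9]1`. Here C4-C8 forms and O9-C7 forms. In this drawn product the substituent stands on C8, right beside C4, and the hydrogen of C7 sits next to O9.

Each product has a ring of five atoms: N1, C4, the two alkyne carbons and O9. On both paths C4-N1 drops to a single bond, and the link between the two alkyne carbons goes from triple to double. The ethyl group on N1 and the amide group are drawn unchanged. The two products differ in where the substituent stands on the ring, and nowhere else.

That leaves us with some questions. How long are the forming bonds at each transition state? How high is each barrier, and which path has the smaller one? How do the charges on the reacting atoms compare?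

We take the substituted carbon at oxygen path. C4 approaches C7, and O9 approaches C8. The optimised saddle point has lengths of 2.12 Å for C4-C7 and 2.21 Å for O9-C8 at the transition state of the substituted carbon at oxygen path.

Now we turn to the substituted carbon at carbon path, with C4 approaching C8 and O9 approaching C7. Here the computed saddle point has lengths of 2.15 Å for C4-C8 and 2.11 Å for O9-C7 at the transition state of the substituted carbon at carbon path. In each of these structures the reacting atoms form a ring of five atoms.

Before we say where these structures stand on their paths, we need a word on terms: by bond order is meant the Wiberg bond order in the IAO basis, by charge the IAO charge, at B3LYP-D3(BJ)/def2-SVP. As for their position, the transition state is early in both paths.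

Now we want the heights, and one convention for them: the level is ωB97M-V/def2-TZVP//B3LYP-D3(BJ)/def2-SVP in the gas phase, the energies are given in electronic energy and a barrier is counted from the separated molecules, unless something else is named. Setting the two transition states side by side, from the substituted carbon at carbon path to the substituted carbon at oxygen path the barrier in electronic energy above the separated molecules at ωB97M-V/def2-TZVP//B3LYP-D3(BJ)/def2-SVP in the gas phase goes down by 1.7 kcal/mol, from 11.0 kcal/mol to 9.3 kcal/mol. The substituted carbon at oxygen path is favoured over the substituted carbon at carbon path, of the paths computed.

We turn to the two products on the board, where the reaction energy in electronic energy between the separate, relaxed molecules of the two sides at ωB97M-V/def2-TZVP//B3LYP-D3(BJ)/def2-SVP in the gas phase on the substituted carbon at carbon path, -51.8 kcal/mol, is higher than that on the substituted carbon at oxygen path, -53.5 kcal/mol.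

Back at the transition states, we go through the reacting atoms one at a time. We start with C4: the charge on C4 at the transition state of the substituted carbon at carbon path, -0.19 e, and that at the transition state of the substituted carbon at oxygen path, -0.18 e, are about the same. Next comes O9, the atom that meets a different alkyne carbon on each path: the charge on O9 at the transition state of the substituted carbon at oxygen path, -0.46 e, is more negative than that at the transition state of the substituted carbon at carbon path, -0.43 e.

The two alkyne carbons remain, and the calculation has -0.27 e on C7 at the transition state of the substituted carbon at oxygen path beside 0.00 e on C8. For the other pairing we write down -0.16 e on C7 at the transition state of the substituted carbon at carbon path beside -0.11 e on C8.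

One comparison remains, and we write it under the gap from above: the barrier in electronic energy above the separated molecules at B3LYP-D3(BJ)/def2-SVP in the gas phase on the substituted carbon at carbon path, 5.2 kcal/mol, is higher than that on the substituted carbon at oxygen path, 2.8 kcal/mol.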